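The bonds to be made in `O=c1o[cH:1][cH:3][cH:7][cH:8]1.O=[N+]([O-])/[CH:6]=[CH:9]/C1CC1>>O=C1O[C@@H:1]2[CH:3]=[CH:7][C@H:8]1[C@H:9](C1CC1)[C@H:6]2[N+](=O)[O-]` are C8-C9 and C1-C6, and no pair of bonded atoms comes apart. As drawn, from left to right, this step is a Diels-Alder reaction of a 2-pyrone with an alkene. The pyrone `O=c1[cH:8][cH:7][cH:3][cH:1]o1` is a six-membered ring of five carbons and one oxygen. Its ring oxygen is bonded to the carbonyl carbon and to C1, and the carbonyl carbon is bonded to C8, which places the lactone unit between the two reacting ends of the ring. C3 and C7 complete the ring on the other side, and each of C1, C3, C7 and C8 carries one hydrogen. The drawing has double bonds at C3-C1 and C8-C7, joined by the single bond C7-C3. The alkene `O=[N+]([O-])/[CH:6]=[CH:9]/C1CC1` has its double bond at C9-C6, with one hydrogen on each of these carbons. A nitro group stands on C6 and a cyclopropyl group on C9, trans across that bond as drawn. C8, next to the carbonyl carbon, pairs with the cyclopropyl-bearing C9, and C1, next to the ring oxygen, pairs with the nitro-bearing C6. C3-C1, C8-C7 and C9-C6 each drop to a single bond, and C7-C3 rises to a double bond. What is new in `O=C1O[C@@H:1]2[CH:3]=[CH:7][C@H:8]1[C@H:9](C1CC1)[C@H:6]2[N+](=O)[O-]` is a six-membered carbocycle of C1, C3, C7, C8, C9 and C6, spanned between C1 and C8 by the lactone unit. Counted from the separated molecules: electronic energies, gas phase, geometries from B3LYP-D3(BJ)/def2-SVP throughout. At B3LYP/def2-SVP this step's barrier is 25.1 kcal/mol, at B3LYP-D3(BJ)/def2-SVP 12.5 kcal/mol: a move by -12.6 kcal/mol. The 180 steps of its class computed alike show -12.4 kcal/mol in the median for that change, eight of ten between -13.5 kcal/mol and -11.0 kcal/mol: this step lies inside that span. An estimate for a next step of the class computed alike: its barrier at B3LYP/def2-SVP and the class's median on top, 1.4 kcal/mol either way, for the barrier at B3LYP-D3(BJ)/def2-SVP; eight of ten or more of the counted steps bear that out. Left as it stands, this step's 25.1 kcal/mol at B3LYP/def2-SVP lies 12.6 kcal/mol from its barrier at B3LYP-D3(BJ)/def2-SVP; the class's median added gives a sum of 12.7 kcal/mol, 0.2 kcal/mol away: within the allowance. This step does not belong to the 180 steps counted.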